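Start with what you can read off the drawing: `C=CC[N:6]=[N+:2]=[N-:1].Clc1cccc([C:5]#[CH:3])c1>>C=CC[n:6]1[n:2][n:1][cH:3][c:5]1-c1cccc(Cl)c1`. Which groups sit at the reacting atoms? N6 carries the allyl group and N1 is the open end of the azide. C5 carries the chlorophenyl ring, with its chlorine meta to the alkyne, and C3 carries a hydrogen. Two bonds must form, N6-C5 and N1-C3. The drawn product has a ring of five atoms, with the allyl group on N6 and the chlorophenyl ring on C5.

The step drawn here, read from left to right, is a 1,3-dipolar cycloaddition of an azide to an alkyne.

What should you expect from the structures alone? The forecaster reasoned that the azide must bend and that the alkyne must distort out of linearity before the orbitals overlap well. It reasoned that neither partner is strongly activated. The meta chlorine should ease the approach slightly. The allyl group should neither help nor hinder much. The forecaster judged this placement of the aryl group, next to N6, to be harder than the remote one.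

And the energy of the whole step? The forecaster reasoned that two pi bonds are traded for two sigma bonds. It reasoned that a triazole ring is created and that the high-energy azide is consumed. It expected an exothermic step, with the aryl conjugation to the ring adding some stabilization.

Now to the numbers. The level is ωB97M-V/def2-TZVP//B3LYP-D3(BJ)/def2-SVP in the gas phase, the energies are given in electronic energy and a barrier is counted from the separated molecules, unless something else is named. For this step the calculation shows a barrier that comes to 18.9 kcal/mol above the separated molecules, in electronic energy at ωB97M-V/def2-TZVP//B3LYP-D3(BJ)/def2-SVP in the gas phase. The blind forecast of 25.0 kcal/mol for the barrier in electronic energy above the separated molecules at ωB97M-V/def2-TZVP//B3LYP-D3(BJ)/def2-SVP in the gas phase turned out 6.1 kcal/mol too high.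

What does zero-point energy do? At B3LYP-D3(BJ)/def2-SVP in the gas phase, electronic energy with zero-point energy in place of electronic energy moves the barrier, counted from the separated molecules, by 0.6 kcal/mol: the two values count as about the same.

You can think of the enthalpy of activation as the heat content of the saddle point minus that of the separated molecules.

At B3LYP-D3(BJ)/def2-SVP in the gas phase, enthalpy in place of electronic energy moves the barrier, counted from the separated molecules, by 0.3 kcal/mol: the two values count as about the same.

Free energy is the next kind, and it brings a barrier that comes to 32.1 kcal/mol above the separated molecules, in free energy (harmonic, 1 atm) at ωB97M-V/def2-TZVP//B3LYP-D3(BJ)/def2-SVP in the gas phase. Treat the low modes separately and you have a barrier that comes to 33.3 kcal/mol above the separated molecules, in free energy (low modes after Grimme, 1 atm) at ωB97M-V/def2-TZVP//B3LYP-D3(BJ)/def2-SVP in the gas phase. The standard state comes next, and here you meet a barrier that comes to 31.4 kcal/mol above the separated molecules, in free energy (low modes after Grimme, 1 M) at ωB97M-V/def2-TZVP//B3LYP-D3(BJ)/def2-SVP in the gas phase.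

What happens if you change the level of theory? Keeping the structures of the saddle point and of the minima on both sides as B3LYP-D3(BJ)/def2-SVP gave them, the barrier in electronic energy above the separated molecules in the gas phase is 11.9 kcal/mol at B3LYP-D3(BJ)/def2-SVP, 11.4 kcal/mol at B3LYP-D3(BJ)/6-31G(d), 11.9 kcal/mol at PBE0-D3(BJ)/def2-SVP, 15.9 kcal/mol at PBE0-D3(BJ)/def2-TZVP and 18.9 kcal/mol at ωB97M-V/def2-TZVP.

And a solvent? The barrier, counted from the separated molecules, rises by 2.1 kcal/mol on the way from the gas phase into a conductor-like polarizable continuum model of acetonitrile, at B3LYP-D3(BJ)/def2-SVP, in electronic energy. Turning to the other solvent, the barrier, counted from the separated molecules, rises by 1.2 kcal/mol on the way from the gas phase into a conductor-like polarizable continuum model of toluene, at B3LYP-D3(BJ)/def2-SVP, in electronic energy.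

Where does the step lead? The path ends with a -70.8 kcal/mol reaction energy between the minima at the two ends of the path, in electronic energy at ωB97M-V/def2-TZVP//B3LYP-D3(BJ)/def2-SVP in the gas phase. The step delivers a -75.1 kcal/mol reaction energy between the separate, relaxed molecules of the two sides, in electronic energy at ωB97M-V/def2-TZVP//B3LYP-D3(BJ)/def2-SVP in the gas phase. The blind forecast of -62.0 kcal/mol for the reaction energy in electronic energy between the separate, relaxed molecules of the two sides at ωB97M-V/def2-TZVP//B3LYP-D3(BJ)/def2-SVP in the gas phase turned out 13.1 kcal/mol too high.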